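The bonds to make and break stand in `OC[C@H]1C[C@H:5]1[OH:8]>>[H][H].OC[C@H]1C[C:5]1=[O:8]`: H5-H8 is made, C5-H5 and O8-H8 are broken. In this step, as in every member of its class, a hydrogen-hydrogen bond forms, a carbon-hydrogen bond breaks, a hydrogen-oxygen bond breaks and a carbon-oxygen single bond becomes a double bond; the members are steps that start from one molecule, all from two public data sets and recomputed here. In the steps of one class the same bonds change and the same ones share an atom; the members have at most 9 non-hydrogen atoms. The starting material is a neutral cyclopropanol carrying a hydroxymethyl group, with a three-membered carbon ring. C5 is one of the ring carbons. It bears H5 and the hydroxyl oxygen O8, and O8 bears H8, so the two hydrogens that leave sit on neighbouring atoms, one on carbon and one on oxygen. The ring neighbours of C5 are a methylene carbon and a methine carbon, and the methine carbon holds the hydroxymethyl group, a second alcohol in the molecule. At the saddle point the reacting atoms C5, O8, H8 and H5 form a ring of four atoms. H5 and H8 end up as a molecule of hydrogen, one of the two products. C5-O8 rises to a double bond, and the other product is a cyclopropanone: C5 is now a ketone carbon with no hydrogen on it, and O8 is its carbonyl oxygen. Counted from the minimum at the reactant end of the path: electronic energies, gas phase, geometries from B3LYP-D3(BJ)/def2-SVP throughout. 97.7 kcal/mol at M06-2X/def2-TZVP, 95.8 kcal/mol at ωB97M-V/def2-TZVP: this step's barrier moves by -1.9 kcal/mol between the two. Among the 106 steps of its class computed alike the median move is -1.8 kcal/mol; between -2.7 kcal/mol and -1.4 kcal/mol lie eight of ten: this step lies inside that span. The barrier at ωB97M-V/def2-TZVP of a next step computed alike is estimated by its barrier at M06-2X/def2-TZVP with the class's median added, give or take 0.9 kcal/mol: of the steps counted, eight of ten or more bear that out. If nothing is added, this step's barrier at M06-2X/def2-TZVP is 1.9 kcal/mol off the one at ωB97M-V/def2-TZVP; the class's median added gives a sum of 95.9 kcal/mol, 0.1 kcal/mol away: within the allowance. This step is itself among the 106 steps counted.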